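Notes on one fork, for later. Both paths start from the same two molecules, `[N-:6]=[N+:4]=[O:2]` and `CC(C)(C)[CH:7]=[C:1](C)C`, and both end in a five-membered ring. The chain molecule has O2 at one end, N4 in the middle and N6 at the other end. Its partner has a double bond between C1 and C7: C1 holds two methyl groups, C7 holds one hydrogen and the tert-butyl group. Each end of the chain picks up one carbon of that double bond. Whichever way round this happens, C1-C7 drops to a single bond and O2-N4 drops to a single bond.

What separates the paths is orientation: which end of the chain meets which carbon. Each path takes its name from where the methyl-bearing carbon C1 goes. With C1 at oxygen, O2-C1 forms and N6-C7 forms: `[N-:6]=[N+:4]=[O:2].CC(C)(C)[CH:7]=[C:1](C)C>>CC(C)(C)[C@H:7]1[N:6]=[N:4][O:2][C:1]1(C)C`, giving `CC(C)(C)[C@H:7]1[N:6]=[N:4][O:2][C:1]1(C)C`. With C1 at nitrogen, O2-C7 forms and N6-C1 forms: `[N-:6]=[N+:4]=[O:2].CC(C)(C)[CH:7]=[C:1](C)C>>CC(C)(C)[C@H:7]1[O:2][N:4]=[N:6][C:1]1(C)C`, giving `CC(C)(C)[C@H:7]1[O:2][N:4]=[N:6][C:1]1(C)C`. Both rings hold the atoms C1, C7, O2, N4 and N6. In one ring O2 is attached to the carbon with the two methyl groups, in the other to the carbon with the tert-butyl group.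

Open questions for these notes. How far has each path come at its transition state? How high is each barrier above the common zero? Can a winner be named between the two? Where do the two transition states differ, atom by atom?

Now walk each path up to its saddle point. On both, the reacting atoms form a ring of five atoms there. A word on the measures before going further: the charges are IAO charges and the bond orders are of Wiberg's kind, in the IAO basis, at B3LYP-D3(BJ)/def2-SVP. On position along the path, the transition state is early in both paths.

Next the heights. Barriers are counted from the separated molecules; unless something else is named they are given in electronic energy, in the gas phase, at ωB97M-V/def2-TZVP//B3LYP-D3(BJ)/def2-SVP. Setting the two side by side, the barrier in electronic energy above the separated molecules at ωB97M-V/def2-TZVP//B3LYP-D3(BJ)/def2-SVP in the gas phase on the methyl-bearing carbon at nitrogen path, 28.4 kcal/mol, and that on the methyl-bearing carbon at oxygen path, 27.8 kcal/mol, are about the same. Put as a gap, the barrier in electronic energy above the separated molecules at ωB97M-V/def2-TZVP//B3LYP-D3(BJ)/def2-SVP in the gas phase of the methyl-bearing carbon at oxygen path and that of the methyl-bearing carbon at nitrogen path lie 0.6 kcal/mol apart, which counts as about the same. For the verdict, the methyl-bearing carbon at oxygen path and the methyl-bearing carbon at nitrogen path lie too close to name a winner.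

Where do the transition states part company, then? One line covers the overall measures: the two paths are about the same in the mean share of their change in bond order that the two forming bonds have made, the charge on O2, the charge on N6 and the synchronicity, all at the transition state. Which charges do the two carbons of the old double bond carry at each saddle point? The calculation has C1 with a charge of 0.10 e at the transition state of the methyl-bearing carbon at oxygen path and C7 with a charge of -0.13 e. The rival structure carries C1 with a charge of 0.04 e at the transition state of the methyl-bearing carbon at nitrogen path and C7 with a charge of -0.07 e. Read those beside the drawings: in one ring C1 is bonded to O2 and C7 to N6, in the other C7 is bonded to O2 and C1 to N6.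

Then the products, two rings built from the same atoms. How do their energies stand? The reaction energy in electronic energy between the separate, relaxed molecules of the two sides at ωB97M-V/def2-TZVP//B3LYP-D3(BJ)/def2-SVP in the gas phase on the methyl-bearing carbon at nitrogen path, -15.2 kcal/mol, and that on the methyl-bearing carbon at oxygen path, -16.0 kcal/mol, are about the same. And at the level used for the geometries? The barrier in electronic energy above the separated molecules at B3LYP-D3(BJ)/def2-SVP in the gas phase on the methyl-bearing carbon at nitrogen path, 22.5 kcal/mol, and that on the methyl-bearing carbon at oxygen path, 21.9 kcal/mol, are about the same.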